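Given the carbene `Clc1cccc([CH2:3][C:6][Cl:9])c1`, which of its two alkene products, the Z-alkene or the E-alkene, lies behind the lower barrier, and in what do the two transition states differ?

Both paths start from this one structure and move the same atoms. C6 carries a chlorine and is otherwise bonded to C3 alone. C3 carries two hydrogens and the aromatic ring, and the ring bears a chlorine of its own. On each path one of these two hydrogens, H3, leaves C3 for its neighbour C6. H3-C6 forms, H3-C3 breaks, and C3-C6 rises to a double bond. The chlorine stays on C6 and the ring stays on C3, and each of these two carbons ends up with one hydrogen.

Written out with its labels, the Z-alkene path is `Clc1cccc([CH2:3][C:6][Cl:9])c1>>Clc1cccc(/[CH:3]=[CH:6]\[Cl:9])c1`. The E-alkene path is `Clc1cccc([CH2:3][C:6]Cl)c1>>Clc1cccc(/[CH:3]=[CH:6]/Cl)c1`. The bond changes as drawn are the same on both, and the fork lies in the name of the product. The product `Cl/C=C\c1cccc(Cl)c1` has the chlorine and the ring on the same side of the double bond, and this is the Z-alkene. The product `Cl/C=C/c1cccc(Cl)c1` has them on opposite sides, and this is the E-alkene.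

Three questions come from the drawings alone. How far have the changing bonds come at each transition state? How high is each barrier above the shared reactant? And what differs between the two transition states?

By bond order is meant the Wiberg bond order in the IAO basis, by charge the IAO charge, at B3LYP-D3(BJ)/def2-SVP. On the shift of H3, the two paths are about the same in the mean share of their change in bond order that the two forming and breaking bonds have made, the charge on H3 and the synchronicity, all at the transition state.

Now the energies. The level is ωB97M-V/def2-TZVP//B3LYP-D3(BJ)/def2-SVP in the gas phase and the energies are given in electronic energy, unless something else is named; a barrier is counted from the reactant at its lowest located minimum. Both barriers share their starting structure. Turning to the heights of the two saddle points, from the Z-alkene path to the E-alkene path the barrier in electronic energy above the reactant at its lowest located minimum at ωB97M-V/def2-TZVP//B3LYP-D3(BJ)/def2-SVP in the gas phase goes down by 1.9 kcal/mol, from 10.4 kcal/mol to 8.5 kcal/mol. With both numbers in place, the E-alkene path is favoured over the Z-alkene path, of the paths computed.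

Do the two products differ in the same way? Across the whole reaction, the reaction energy in electronic energy between the separate, relaxed molecules of the two sides at ωB97M-V/def2-TZVP//B3LYP-D3(BJ)/def2-SVP in the gas phase on the Z-alkene path, -59.0 kcal/mol, and that on the E-alkene path, -59.9 kcal/mol, are about the same.

What then sets the two transition states apart? The charges on the two reacting carbons allow a direct comparison. At the atom that H3 leaves, the charge on C3 at the Z-alkene transition state, -0.16 e, is more negative than that at the E-alkene transition state, -0.12 e. At the atom that receives H3, the saddle points show C6 with a charge of -0.26 e at the Z-alkene transition state and C6 with a charge of -0.28 e at the E-alkene transition state.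

The method of the geometries supplies one further pair of barriers. For the first of the pair, the calculation has a barrier of 9.9 kcal/mol in electronic energy above the reactant at its lowest located minimum at B3LYP-D3(BJ)/def2-SVP in the gas phase on the Z-alkene path. Beside it stands a barrier of 8.9 kcal/mol in electronic energy above the reactant at its lowest located minimum at B3LYP-D3(BJ)/def2-SVP in the gas phase on the E-alkene path.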